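`C[C@@H:9]1[CH2:4][C:6](CC#N)=[N:2]1>>C/[CH:9]=[N:2]/[C:6](CC#N)=[CH2:4]`

`C[C@H:9]1[CH2:4][C:6](C2CC2)=[N:2]1>>C/[CH:9]=[N:2]/[C:6](C1CC1)=[CH2:4]`

The two reactions shown share their class: either one, taken from left to right as drawn, is a four-electron ring opening of a 1-azetine.

The group on C6 is the single change between the two structures: a cyanomethyl group in the cyanomethyl member, a cyclopropyl group in the cyclopropyl member. The left-hand side of each reaction is a four-membered ring of three carbon atoms and one nitrogen atom, with one double bond in the ring and a methyl group on it. The right-hand side is an open chain with two double bonds. In both members C4-C9 breaks, and the ring is gone. C4-C6 rises to a double bond, which makes C4 a terminal methylene carbon. N2-C9 rises to a double bond, and C6-N2 drops to a single bond. On each side the varied group sits directly on C6, an atom whose bonds to C4 and N2 both change. C6 stands next to C4, one end of the broken bond, and the varied group is one atom further off from C9, the other end.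

In the solvent model no structure is relaxed again: reactants and products stand as optimised in the gas phase; both reaction energies are defined alike: the difference between the reactant and the product, each at its lowest located minimum, with the left-hand side subtracted; only the medium changes; the reaction energies stay electronic and at B3LYP-D3(BJ)/def2-SVP; a difference of 1.0 kcal/mol or less is too close to call; above that, the lower reaction energy is the more negative or less positive one. For the reaction energy in the gas phase the calculation returns -7.5 kcal/mol for the cyanomethyl member and -6.1 kcal/mol for the cyclopropyl member, so that the cyanomethyl member lies 1.4 kcal/mol lower. Taken in a conductor-like polarizable continuum model of toluene, the reaction energy is -7.0 kcal/mol in the cyanomethyl member's case and -5.7 kcal/mol in the cyclopropyl member's; the cyanomethyl member's reaction energy is the lower of the two, by 1.3 kcal/mol. The difference, the cyclopropyl member's reaction energy less the cyanomethyl member's, is what a formal exchange would cost or give: the cyclopropyl member's reaction forwards together with the cyanomethyl member's backwards. The shifts from the gas phase to the conductor-like model of toluene are +0.5 kcal/mol (the cyanomethyl member) and +0.4 kcal/mol (the cyclopropyl member); the difference reads +1.4 kcal/mol in the gas phase and +1.3 kcal/mol in the conductor-like model of toluene and so changes by 0.1 kcal/mol. For this class the count runs over 313 pairs, which draw on 264 reactions: the median sizes are 0.5 kcal/mol for the shift of a reaction energy and 0.2 kcal/mol for the change of a difference; in eight pairs out of ten the change stays at 0.5 kcal/mol or less; 232 pairs can be ranked in the gas phase, and in the conductor-like model of toluene the ranking is unchanged in 225, reversed in none and lost, as too close, in 7; that count includes this pair. Looking ahead to the next pair of this class, the difference in the conductor-like model of toluene can be put equal to the one in the gas phase, a rule that is off by 0.5 kcal/mol or less eight times out of ten; the ranking is kept in 225 of 232 ranked pairs; for a single reaction energy the median shift is 0.5 kcal/mol, two times the difference's 0.2 kcal/mol or more; the counts compare one setting with the other and give no verdict on the continuum model. For this pair the rule is off by 0.1 kcal/mol, a miss within the 0.5 kcal/mol that covers eight pairs in ten; in the gas phase as in the conductor-like model of toluene, the lower reaction energy belongs to the cyanomethyl member.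

How often such an estimate holds was counted on some computed cases of the class; for further cases it may hold less often.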